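`C=[CH:8]C.N[C:1](N)(O)[CH:2]=O`

Look at C1, C2, C8 and H8 in `C=[CH:8]C.N[C:1](N)(O)[CH:2]=O>>N[CH:1](N)O.C=[C:8](C)[CH:2]=O`: which bonds have to be made and broken here? The bonds that change in this step: a carbon-carbon bond forms, a carbon-hydrogen bond forms, a carbon-carbon bond breaks and a carbon-hydrogen bond breaks; the members of its class, steps that start from two molecules, drawn from a public data set and recomputed here, share this pattern. Membership goes by the changing bonds and by which of them share an atom, not by what else the molecules bear; the largest member has 10 non-hydrogen atoms.

Now you can name those bonds for this case, starting with the molecules. Which molecule brings C8 and H8? That is propene: C8 is the middle carbon of the alkene, and it carries the methylene end through its double bond, a methyl group and the hydrogen H8. Which molecule brings C1 and C2? That is an aldehyde: its formyl carbon C2 bears a hydrogen and a doubly bonded oxygen. C2 is attached to C1, a saturated carbon that also bears two amino groups and a hydroxyl group. What is lost? C8-H8 breaks on the propene, and C1-C2 breaks on the aldehyde. What is new? C2-C8 forms, and C1-H8 forms. And the shape at the saddle point? There the reacting atoms C1, C2, C8 and H8 form a ring of four atoms. What do you have in the products? C8 now bears the formyl group in place of H8, and C1 bears the former H8 in place of the formyl group.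

B3LYP-D3(BJ)/def2-SVP for energies, geometries and harmonic frequencies alike, ideal gases at 298.15 K and 1 atm each; in this class two molecules meet at the saddle point, and barriers count from the separated molecules. From electronic to Gibbs free energy a barrier adds three changes: zero-point energy, thermal enthalpy, and entropy times minus the temperature. The electronic barrier of this step, 68.5 kcal/mol, becomes 79.3 kcal/mol in free energy: the correction amounts to +10.8 kcal/mol. Two molecules become one unit at the saddle point, so free motion turns into vibration: the entropy term alone comes to +12.2 kcal/mol. 85 steps counted for the class: a median correction of +9.8 kcal/mol, four in five between +8.4 kcal/mol and +11.1 kcal/mol; this step's correction lies inside that range. For a further step of the class: its electronic barrier plus 9.8 kcal/mol, margin 1.4 kcal/mol: enough in at least four of five counted steps. For this step the sum is 78.3 kcal/mol, the computed barrier 79.3 kcal/mol: a gap of 1.0 kcal/mol, inside the margin. This step's electronic barrier is better taken from ωB97M-V/def2-TZVP, which on the same geometries gives 76.7 kcal/mol.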